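`CCOC(=O)C[C:3](CC(=O)OCC)=[O+:9][O-:4]`

How can one saddle point have several barriers, and which one do I quote?

Look first at C3: it carries two methylene groups, each leading on to an ethyl ester group, and a double bond to O9. O9 bears a formal positive charge and is bonded to O4, which bears a formal negative charge. Here is the step as drawn: `CCOC(=O)C[C:3](CC(=O)OCC)=[O+:9][O-:4]>>CCOC(=O)C[C:3]1(CC(=O)OCC)[O:9][O:4]1`. The molecule on the right holds a three-membered ring. C3-O4 forms, and C3-O9 drops to a single bond. The step drawn here, read from left to right, is a closure of a carbonyl oxide to a dioxirane.

Before any numbers, think about what the drawing promises. From the structures one would expect the step to run downhill because the charge-separated reactant should trade its pi system for ordinary sigma bonds. The forecaster reasoned that the three-membered ring and the weak oxygen-oxygen bond would eat away part of that gain. The forecaster thought the barrier would be set by the cost of bending the terminal oxygen in and twisting the carbon-oxygen pi bond. It reasoned that the two ester-bearing methylene groups should make the closure a bit easier than in a plain dialkyl case.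

To put numbers on it, barriers are counted from the reactant at its lowest located minimum; unless something else is named they are given in electronic energy, in the gas phase, at ωB97M-V/def2-TZVP//B3LYP-D3(BJ)/def2-SVP. The calculation gives a barrier of 20.3 kcal/mol in electronic energy above the reactant at its lowest located minimum at ωB97M-V/def2-TZVP//B3LYP-D3(BJ)/def2-SVP in the gas phase. The blind forecast of 19.0 kcal/mol for the barrier in electronic energy above the reactant at its lowest located minimum at ωB97M-V/def2-TZVP//B3LYP-D3(BJ)/def2-SVP in the gas phase was 1.3 kcal/mol too low, which counts as a hit.

Now keep the same saddle point and change the kind of energy. The first correction brings a barrier of 18.8 kcal/mol in electronic energy with zero-point energy above the reactant at its lowest located minimum at ωB97M-V/def2-TZVP//B3LYP-D3(BJ)/def2-SVP in the gas phase. Next comes a barrier of 18.7 kcal/mol in enthalpy above the reactant at its lowest located minimum at ωB97M-V/def2-TZVP//B3LYP-D3(BJ)/def2-SVP in the gas phase. The free energy of activation is the free-energy gap between the saddle point and the reactant, and it is the quantity that enters a rate. The harmonic treatment gives a barrier of 18.7 kcal/mol in free energy (harmonic, 1 atm) above the reactant at its lowest located minimum at ωB97M-V/def2-TZVP//B3LYP-D3(BJ)/def2-SVP in the gas phase. With the low modes treated differently, the calculation has a barrier of 18.7 kcal/mol in free energy (low modes after Grimme, 1 atm) above the reactant at its lowest located minimum at ωB97M-V/def2-TZVP//B3LYP-D3(BJ)/def2-SVP in the gas phase. For the other standard state there is a barrier of 18.7 kcal/mol in free energy (harmonic, 1 M) above the reactant at its lowest located minimum at ωB97M-V/def2-TZVP//B3LYP-D3(BJ)/def2-SVP in the gas phase, and the low-mode version is a barrier of 18.7 kcal/mol in free energy (low modes after Grimme, 1 M) above the reactant at its lowest located minimum at ωB97M-V/def2-TZVP//B3LYP-D3(BJ)/def2-SVP in the gas phase.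

Now hold the structures still and vary the level of theory. With the saddle point and the minima on both sides kept as optimised at B3LYP-D3(BJ)/def2-SVP, the barrier in electronic energy above the reactant at its lowest located minimum in the gas phase comes to 23.7 kcal/mol at B3LYP-D3(BJ)/def2-SVP, 22.1 kcal/mol at B3LYP-D3(BJ)/6-31G(d), 21.5 kcal/mol at B3LYP-D3(BJ)/def2-TZVP, 22.3 kcal/mol at ωB97X-D/6-311+G(d,p) and 20.3 kcal/mol at ωB97M-V/def2-TZVP. Staying with the same functional, in electronic energy in the gas phase, the change from B3LYP-D3(BJ)/def2-SVP to B3LYP-D3(BJ)/6-31G(d)//B3LYP-D3(BJ)/def2-SVP lowers the barrier, counted from the reactant at its lowest located minimum, by 1.6 kcal/mol. Likewise, in electronic energy in the gas phase, the change from B3LYP-D3(BJ)/def2-SVP to B3LYP-D3(BJ)/def2-TZVP//B3LYP-D3(BJ)/def2-SVP lowers the barrier, counted from the reactant at its lowest located minimum, by 2.2 kcal/mol. Among the changes of functional, in electronic energy in the gas phase, the change from B3LYP-D3(BJ)/def2-SVP to ωB97X-D/6-311+G(d,p)//B3LYP-D3(BJ)/def2-SVP lowers the barrier, counted from the reactant at its lowest located minimum, by 1.4 kcal/mol.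

The step ends with a -23.9 kcal/mol reaction energy in electronic energy between the minima at the two ends of the path at ωB97M-V/def2-TZVP//B3LYP-D3(BJ)/def2-SVP in the gas phase. The geometry's own level gives a -17.9 kcal/mol reaction energy in electronic energy between the minima at the two ends of the path at B3LYP-D3(BJ)/def2-SVP in the gas phase. The two sides taken apart show a -23.9 kcal/mol reaction energy in electronic energy between the separate, relaxed molecules of the two sides at ωB97M-V/def2-TZVP//B3LYP-D3(BJ)/def2-SVP in the gas phase. The blind forecast of -22.0 kcal/mol for the reaction energy in electronic energy between the separate, relaxed molecules of the two sides at ωB97M-V/def2-TZVP//B3LYP-D3(BJ)/def2-SVP in the gas phase was 1.9 kcal/mol too high, which counts as a hit.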